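`C=CC[N+:6](=[CH2:1])[O-:2].C1C[CH:8]=[CH:3]O1>>C=CC[N:6]1[CH2:1][C@H:3]2OCC[C@H:8]2[O:2]1`

`COC(=O)C[N+:6](=[CH2:1])[O-:2].C1C[CH:8]=[CH:3]O1>>COC(=O)C[N:6]1[CH2:1][C@@H:3]2OCC[C@@H:8]2[O:2]1`

The pair shown is made of two reactions of a single class: each time, from left to right as drawn, a 1,3-dipolar cycloaddition of a nitrone to an alkene.

The single change between the two reactions sits on N6: the allyl member has an allyl group there, and the (methoxycarbonyl)methyl member has a (methoxycarbonyl)methyl group, a methylene carrying a methyl ester. On the left-hand side of each reaction stand two molecules. One is the nitrone, with C1 double-bonded to N6 and O2 singly bonded to N6; N6 carries a formal positive charge and O2 a formal negative one. The other is dihydrofuran, a ring of five atoms holding the C3-C8 double bond, with C3 bonded to the ring oxygen. On the right-hand side stands one molecule. It has two bonds that the left-hand side lacks: C1-C3 and O2-C8. C1-N6 drops to a single bond, C3-C8 drops to a single bond, and the two formal charges are gone. N6, C1, C3, C8 and O2 now make a new ring of five atoms, which shares C3-C8 with the oxygen ring. On both sides the changed group stands directly on N6, an atom whose bonds change. The new bonds C1-C3 and O2-C8 lie further off: N6 carries neither of them, while its neighbours C1 and O2 each carry one.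

The four numbers rest on the structures optimised in the gas phase; a reaction energy is, for both members, the difference between the separate, relaxed molecules of the two sides, left-hand side subtracted from right-hand side; the four reaction energies are electronic energies, computed at B3LYP-D3(BJ)/def2-SVP; two reaction energies within 1.0 kcal/mol of each other are too close to call; otherwise the more negative one is named as the lower. The allyl member's reaction energy in the gas phase amounts to -35.0 kcal/mol, the (methoxycarbonyl)methyl member's to -37.4 kcal/mol, so that the (methoxycarbonyl)methyl member lies 2.4 kcal/mol lower. The reaction energies in a conductor-like polarizable continuum model of toluene are -32.8 kcal/mol (the allyl member) and -34.8 kcal/mol (the (methoxycarbonyl)methyl member): a difference of 2.0 kcal/mol, and the (methoxycarbonyl)methyl member lies lower. The (methoxycarbonyl)methyl member's reaction energy less the allyl member's equals the energy of an exchange on paper, in which the (methoxycarbonyl)methyl member's reaction runs forwards and the allyl member's backwards. The step from the gas phase to the conductor-like model of toluene changes the reaction energy of the allyl member by +2.2 kcal/mol and that of the (methoxycarbonyl)methyl member by +2.6 kcal/mol; the difference reads -2.4 kcal/mol in the gas phase and -2.0 kcal/mol in the conductor-like model of toluene and so changes by 0.4 kcal/mol. For 542 counted pairs from 654 reactions of the class, a reaction energy shifts by 2.2 kcal/mol in the median, a difference by 0.4 kcal/mol (sizes only); eight in ten differences change by 0.8 kcal/mol at most; of 389 pairs with a lower member in the gas phase, that member is still the lower in the conductor-like model of toluene in 359, the other one in none, and the call is too close in 30; this pair is one of the pairs counted for the class. If a further pair from the class is to be judged, carry the difference in the gas phase over unchanged; eight times out of ten the difference in the conductor-like model of toluene lies within 0.8 kcal/mol of that; of the 389 ranked pairs the ranking survives in 359; a difference changes by 0.4 kcal/mol in the median, a reaction energy on its own shifts by 2.2 kcal/mol: at least twice as much; the 0.8 kcal/mol reflects how the differences scatter, not how accurate the continuum model is. This pair's own difference changes by 0.4 kcal/mol between the two settings, within the rule's 0.8 kcal/mol; and the (methoxycarbonyl)methyl member keeps the lower reaction energy from the gas phase to the conductor-like model of toluene.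

How often such an estimate holds was counted on some computed cases of the class; for further cases it may hold less often.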